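`O=[C:2]=[CH:7]/[CH:8]=[CH:3]\[CH:1]=[CH:9]/Oc1ccccc1`

One swap separates these two reactions: the group on C9 is phenoxy in one member and nitro in the other, and the rest of the chain is identical. Phenoxy member as drawn: `O=[C:2]=[CH:7]/[CH:8]=[CH:3]\[CH:1]=[CH:9]/Oc1ccccc1>>O=[C:2]1[CH:7]=[CH:8][CH:3]=[CH:1][C@@H:9]1Oc1ccccc1`. Nitro member as drawn: `O=[N+]([O-])/[CH:9]=[CH:1]\[CH:3]=[CH:8]/[CH:7]=[C:2]=O>>O=[N+]([O-])[C@@H:9]1[C:2](=O)[CH:7]=[CH:8][CH:3]=[CH:1]1`. Each product holds a six-membered ring. C2-C9 is the one bond that forms, joining the two ends of the carbon chain. The drawing also moves the double bonds along that chain: C2-C7 drops to a single bond, C7-C8 rises to a double bond, C8-C3 drops to a single bond, C3-C1 rises to a double bond, and C1-C9 drops to a single bond. The varied group sits directly on C9, an atom that gains a bond.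

Questions to keep in front of me: what does this swap do to the barrier? What does each transition state look like? Where does each step end?

Barrier first, with the convention noted once: barriers are counted from the minimum at the reactant end of the path; unless something else is named they are given in electronic energy, in the gas phase, at ωB97M-V/def2-TZVP//B3LYP-D3(BJ)/def2-SVP. Across the pair, from the nitro member to the phenoxy member the barrier in electronic energy above the minimum at the reactant end of the path at ωB97M-V/def2-TZVP//B3LYP-D3(BJ)/def2-SVP in the gas phase goes up by 7.2 kcal/mol, from 14.7 kcal/mol to 21.9 kcal/mol.

Now the two saddle points. For both of them, the transition state is early in both members. A note on the scale used from here on: bond orders are Wiberg bond orders in the IAO basis, at B3LYP-D3(BJ)/def2-SVP. The bond to ask about is C2-C9, with the varied group at its C9 end. How far has it come in each member? Side by side, the share of its change in bond order that C2-C9 has made at the transition state of the nitro member, 26%, is smaller than that at the transition state of the phenoxy member, 38%.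

Next, the far end of each path, the two ring products. In the calculation, the reaction energy in electronic energy between the minima at the two ends of the path at ωB97M-V/def2-TZVP//B3LYP-D3(BJ)/def2-SVP in the gas phase for the nitro member, -26.0 kcal/mol, is lower than that for the phenoxy member, -20.9 kcal/mol.

A check on the barriers with the geometry's functional and basis. The nitro member has a 12.7 kcal/mol barrier in electronic energy above the minimum at the reactant end of the path at B3LYP-D3(BJ)/def2-SVP in the gas phase for the nitro member. The phenoxy member has an 18.0 kcal/mol barrier in electronic energy above the minimum at the reactant end of the path at B3LYP-D3(BJ)/def2-SVP in the gas phase for the phenoxy member.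

Does the progress of C2-C9 at the transition state go along with the barrier in this pair?

In this pair the lower barrier in electronic energy above the minimum at the reactant end of the path at ωB97M-V/def2-TZVP//B3LYP-D3(BJ)/def2-SVP in the gas phase goes with the smaller share of its change in bond order that C2-C9 has made at the transition state.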